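`CO[C:1](=[CH2:8])[O:6][CH2:5]/[CH:3]=[CH:9]/CC#N`

C8-C9 is the bond to make and O6-C5 the bond to break. Around those two the rest of the drawing rearranges: C1-O6 rises to a double bond, C5-C3 rises to a double bond, C8-C1 drops to a single bond and C3-C9 drops to a single bond.

Reactant, with the labels in place: `CO[C:1](=[CH2:8])[O:6][CH2:5]/[CH:3]=[CH:9]/CC#N`. Reading it off: C1 carries a methoxy group and O6, and it shares a double bond with the methylene end C8. O6 is joined to C5, C5 to C3, and C3 shares the second double bond with C9, which bears the cyanomethyl arm. C8 and C9 are the two ends of that chain, and closing the gap between them gives the reacting atoms a ring of six atoms at the transition state.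

Product: `CO[C:1]([CH2:8][C@H:9](CC#N)[CH:3]=[CH2:5])=[O:6]`. There C1 is the ester carbon, C8 is the methylene between the ester carbon and C9, and C9 carries the cyanomethyl arm and a vinyl group made of C3 and C5.

Now the fork. Both paths change the same bonds and reach the same product, and they go by two names, boat and chair, after the shape of that ring. Bookkeeping for later: the charges are IAO charges and the bond orders are of Wiberg's kind, in the IAO basis, at B3LYP-D3(BJ)/def2-SVP. What is open: how long is C8-C9 at each transition state, how far has O6-C5 gone, and how high is each barrier?

Take the boat path to begin with, which comes with lengths of 2.52 Å for C8-C9 and 1.88 Å for O6-C5 at the boat transition state. Which of these two bonds has come further? At the boat transition state, O6-C5 is further along than C8-C9. Next the chair path, where the optimised structure has lengths of 2.44 Å for C8-C9 and 1.85 Å for O6-C5 at the chair transition state. Which bond has come further on this one? At the chair transition state, O6-C5 is further along than C8-C9. And where do these two saddle points stand along their paths? The transition state is early in both paths.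

Lay the two structures side by side. The two paths are about the same in the O6-C5 distance, the charge on C8, the charge on O6, the charge on C5 and the charge on C9, all at the transition state. The forming bond gets its own line: C8-C9 at the boat transition state, 2.52 Å, is longer than that bond at the chair transition state, 2.44 Å.

Time for energies. The level is ωB97M-V/def2-TZVP//B3LYP-D3(BJ)/def2-SVP in the gas phase and the energies are given in electronic energy, unless something else is named; a barrier is counted from the reactant at its lowest located minimum. Over the whole step, the reaction energy in electronic energy between the separate, relaxed molecules of the two sides at ωB97M-V/def2-TZVP//B3LYP-D3(BJ)/def2-SVP in the gas phase on the chair path, -36.7 kcal/mol, and that on the boat path, -36.7 kcal/mol, are about the same. Now the barriers of the two paths. From the chair path to the boat path the barrier in electronic energy above the reactant at its lowest located minimum at ωB97M-V/def2-TZVP//B3LYP-D3(BJ)/def2-SVP in the gas phase goes up by 2.2 kcal/mol, from 26.4 kcal/mol to 28.6 kcal/mol. Of the two, the chair path is favoured over the boat path, of the paths computed. For comparison, the barrier in electronic energy above the reactant at its lowest located minimum at B3LYP-D3(BJ)/def2-SVP in the gas phase on the boat path, 23.3 kcal/mol, is higher than that on the chair path, 21.6 kcal/mol.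

Does the barrier go along with the C8-C9 distance at the transition state?

In this pair the lower barrier in electronic energy above the reactant at its lowest located minimum at ωB97M-V/def2-TZVP//B3LYP-D3(BJ)/def2-SVP in the gas phase goes with the shorter C8-C9 distance at the transition state.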